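`C1CC1[C:6]([CH:4]=[CH2:8])=[CH2:7].O=[N+]([O-])[CH:9]=[CH2:5]`

Let me look at what is drawn. The nitro group sits on C9, and C5 is the bare methylene end beside it: `C=C[N+](=O)[O-]`. The other molecule is a diene with four carbons in a row: C7, C6, C4, C8. The group that varies sits on C6. C6 is bonded to C7, one of the atoms that takes a new bond. C4 bears one hydrogen. C8 is a methylene end.

I take the four dienes in turn: `[CH2:8]=[CH:4][C:6](=[CH2:7])C1CC1` with the cyclopropyl group, `[CH2:8]=[CH:4][C:6](=[CH2:7])Br` with the bromo group, `[CH2:8]=[CH:4][C:6](=[CH2:7])S(C)(=O)=O` with the methylsulfonyl group, `[CH2:8]=[CH:4][C:6](=[CH2:7])OC(C)=O` with the acetoxy group. The atom on C6 differs each time: a ring carbon, bromine, sulfur, oxygen. I sort them now. The methylsulfonyl and acetoxy groups carry oxygen atoms. The cyclopropyl and bromo groups carry none.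

One reaction runs through all four. Here it is for the cyclopropyl member: `C1CC1[C:6]([CH:4]=[CH2:8])=[CH2:7].O=[N+]([O-])[CH:9]=[CH2:5]>>O=[N+]([O-])[C@H:9]1[CH2:7][C:6](C2CC2)=[CH:4][CH2:8][CH2:5]1`. C8-C5 forms and C7-C9 forms: two new bonds. C4-C6 rises to a double bond. C8-C4 drops to a single bond, C6-C7 drops to a single bond, C5-C9 drops to a single bond. The reacting atoms form a ring of six atoms in all four members.

Before any number I go through a blind forecast. The forecaster pictured the molecule with the nitro group as strongly electron-poor. It reasoned that the barrier would fall as the diene grew richer in electrons. The forecaster judged that the cyclopropyl group would be the best donor of the four, so it expected the lowest barrier there. The forecaster reasoned that the acetoxy oxygen would donate, but that its acetyl carbonyl would drain much of that, so this member should come next. Bromine was thought to donate weakly through its lone pairs, while its inductive pull would cancel this, and the bromo member should sit after that. The methylsulfonyl group should pull density out of the diene, and it should give the highest barrier of the four.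

I need energies now. Unless something else is named, an energy here is an electronic energy at ωB97M-V/def2-TZVP on geometries from B3LYP-D3(BJ)/def2-SVP in the gas phase, and a barrier is counted from the separated molecules. Each member's transition state is the endo one; the exo paths are not compared here. The blind forecast that the barriers would rise in the order the cyclopropyl member, the acetoxy member, the bromo member and the methylsulfonyl member does not hold: in rising order of the barrier in electronic energy above the separated molecules at ωB97M-V/def2-TZVP//B3LYP-D3(BJ)/def2-SVP in the gas phase: the methylsulfonyl member, 13.3 kcal/mol, and the cyclopropyl member, 13.9 kcal/mol, about the same; the acetoxy member, 15.9 kcal/mol, and the bromo member, 16.4 kcal/mol, about the same. I note a range of 3.1 kcal/mol between the lowest and the highest value of the barrier in electronic energy above the separated molecules at ωB97M-V/def2-TZVP//B3LYP-D3(BJ)/def2-SVP in the gas phase in the series. Beside it I put a range of 4.4 kcal/mol between the lowest and the highest value of the barrier in electronic energy above the separated molecules at B3LYP-D3(BJ)/def2-SVP in the gas phase in the series.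

Does the reaction energy go along with the barrier here? In rising order of the reaction energy in electronic energy between the separate, relaxed molecules of the two sides at ωB97M-V/def2-TZVP//B3LYP-D3(BJ)/def2-SVP in the gas phase: the methylsulfonyl member, -55.4 kcal/mol; the acetoxy member, -53.2 kcal/mol; the cyclopropyl member, -52.0 kcal/mol, and the bromo member, -51.4 kcal/mol, about the same. Among the four members, in two of the three pairs that differ in both, the lower barrier in electronic energy above the separated molecules at ωB97M-V/def2-TZVP//B3LYP-D3(BJ)/def2-SVP in the gas phase goes with the lower reaction energy between the separate, relaxed molecules of the two sides, in the other one with the higher: the two do not go one way together; in one further pair the barrier differs though the reaction energy does not.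

I turn to the two new bonds. Bond orders are Wiberg bond orders in the IAO basis, at B3LYP-D3(BJ)/def2-SVP. The transition state is early in all four members. Take the cyclopropyl member. C8-C5 has covered 40% of the way to its product bond order at the transition state of the cyclopropyl member, and C7-C9 has covered 24% of the way to its product bond order. Now the bromo member. C8-C5 has covered 39% of the way to its product bond order at the transition state of the bromo member, and C7-C9 has covered 26% of the way to its product bond order. Then the methylsulfonyl member. C8-C5 has covered 42% of the way to its product bond order at the transition state of the methylsulfonyl member, and C7-C9 has covered 23% of the way to its product bond order. Last, the acetoxy member. C8-C5 has covered 41% of the way to its product bond order at the transition state of the acetoxy member, and C7-C9 has covered 26% of the way to its product bond order.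

How evenly do the two new bonds change? I read a synchronicity of 0.75 at the transition state of the cyclopropyl member and a synchronicity of 0.81 at the transition state of the bromo member. Beside them stand a synchronicity of 0.71 at the transition state of the methylsulfonyl member and a synchronicity of 0.78 at the transition state of the acetoxy member.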